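Start with the ring, `O=[C:6]1[O:1][CH2:7][CH:2]=[CH:9][C@@H:4]1Cc1ccccc1`: a six-membered cyclic ester. C6 is the carbonyl carbon, with its doubly bonded oxygen outside the ring. Its ring neighbours are O1 on one side and C4 on the other. C4 is a stereocentre: it carries one hydrogen and the benzyl group, so the phenyl ring stands one methylene away from it. O1 leads on to C7, a ring methylene. C2 and C9 share the ring's only carbon-carbon double bond, with C2 bonded to C7 and C9 bonded to C4. Both ends of that double bond therefore carry an allylic carbon, and each of those allylic carbons is joined to the ester group.

The reaction as drawn: `O=[C:6]1[O:1][CH2:7][CH:2]=[CH:9][C@@H:4]1Cc1ccccc1>>O=[C:6]=[O:1].c1ccc(C/[CH:4]=[CH:9]/[CH:2]=[CH2:7])cc1`.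

One molecule goes in and two come out. The ester group leaves as carbon dioxide, taking C6 and O1 with it, and the remaining four ring carbons open into a chain, the diene `[CH2:7]=[CH:2]/[CH:9]=[CH:4]/Cc1ccccc1`. C4-C6 breaks and C7-O1 breaks, and those are the two bonds lost. O1-C6 rises to a double bond, so the former ring oxygen becomes the second oxygen of carbon dioxide. C4-C9 rises to a double bond, and so does C2-C7, while C9-C2 drops to a single bond. The double bond of the ring has thus given way to two new ones on either side of it. C4 ends up as a doubly bonded carbon, so its stereocentre is gone, and the diene's C4-C9 double bond is drawn trans. C7 becomes the terminal methylene of the chain. No hydrogen changes atom, and the benzyl group stays on C4 with none of its own bonds altered.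

How high is the barrier for this fragmentation?

Energies are electronic, at B3LYP-D3(BJ)/def2-SVP; the barrier is counted from the minimum at the reactant end of the path; each number in a solvent rests on single points at the gas-phase geometries and is set against the gas phase; 0.5 kcal/mol or less counts as about the same.

The calculation gives this step a barrier of 39.0 kcal/mol in the gas phase.

With the conductor-like model, acetonitrile lowers the barrier by 2.3 kcal/mol; toluene lowers it by 1.2 kcal/mol.

With SMD, acetonitrile lowers the barrier by 1.9 kcal/mol; toluene lowers it by 0.7 kcal/mol.

Which of the two continuum models is used, the conductor-like one or SMD, moves the barrier by no more than 0.5 kcal/mol for either solvent.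

Charges are IAO charges.

The labelled atoms are C4, C6, O1, C7, C2 and C9, the ring atoms of the drawn ester; at them C4-C6 and C7-O1 break, C4-C9, C2-C7 and O1-C6 rise to double bonds, and C9-C2 drops to a single bond.

Signs aside, the labelled atoms bear about as much charge at the transition state as at the reactant end of the path.

Take 100 steps computed alike whose labelled atoms bear about as much charge, signs aside, at the transition state: acetonitrile in the conductor-like model lowers the barrier in 47 of them, leaves it about the same in 35 and raises it in 18; this step is among the 47 with the lower barrier; in SMD acetonitrile lowers this step's barrier.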